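`O=[C:5]=[C:9](F)F.FC(F)(F)[C:2]#[CH:8]`

Two fluorine atoms sit on C9, the terminal carbon of the ketene, next to the carbonyl carbon C5, while the trifluoromethyl group sits on C2 of the alkyne, whose other end, C8, carries one hydrogen. The reaction as drawn is `O=[C:5]=[C:9](F)F.FC(F)(F)[C:2]#[CH:8]>>O=[C:5]1[C:9](F)(F)[C:2](C(F)(F)F)=[CH:8]1`. As drawn, from left to right, this step is a [2+2] cycloaddition of a ketene with an alkyne to a cyclobutenone. Two bonds must form, C9-C2 and C5-C8, while C9-C5 drops to a single bond and C2-C8 drops to a double bond. The drawn product keeps a ketone and a double bond in its four-membered ring.

From these structures the forecaster reasoned that the two fluorines on C9 would make C5 strongly electrophilic. The forecaster argued that the trifluoromethyl group would drain electron density from the alkyne, and it reasoned that so poor a donor should raise the barrier. The forecaster judged alkynes to be less willing partners for a ketene than alkenes. The forecaster concluded that the step should be sluggish but feasible. For the reaction energy, the forecaster reasoned that turning two pi bonds into two sigma bonds should release energy even after paying for the four-membered ring. It expected the fluorines on the now saturated C9 to add to that gain, and it expected a clearly exothermic step.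

The height of the saddle point is the first question for the calculation. Energies are given in electronic energy at ωB97M-V/def2-TZVP//B3LYP-D3(BJ)/def2-SVP in the gas phase, unless something else is named, and a barrier is counted from the separated molecules. On that footing the step has a barrier in electronic energy above the separated molecules at ωB97M-V/def2-TZVP//B3LYP-D3(BJ)/def2-SVP in the gas phase that comes to 13.8 kcal/mol. The blind forecast of 30.0 kcal/mol for the barrier in electronic energy above the separated molecules at ωB97M-V/def2-TZVP//B3LYP-D3(BJ)/def2-SVP in the gas phase came out 16.2 kcal/mol too high.

A second starting point is the complex that the two partners form at the reactant end of the path. From it the calculation counts a barrier in electronic energy above the complex of the two partners at ωB97M-V/def2-TZVP//B3LYP-D3(BJ)/def2-SVP in the gas phase that comes to 16.1 kcal/mol. Counted from the complex of the two partners the barrier in electronic energy at B3LYP-D3(BJ)/def2-SVP in the gas phase is 4.1 kcal/mol higher than counted from the separated molecules. The depth of the complex is no sharp number here: in a double-zeta basis close partners borrow each other's basis functions, and that lowers both the complex and the transition state by a few kcal/mol against the separated molecules.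

The method is the next thing that can be varied while the structures stay fixed. On the geometries optimised at B3LYP-D3(BJ)/def2-SVP, the saddle point's and those of the minima on both sides, the barrier in electronic energy above the separated molecules in the gas phase comes to 8.3 kcal/mol at B3LYP-D3(BJ)/def2-SVP, 10.1 kcal/mol at M06-2X/6-31G(d), 14.6 kcal/mol at ωB97X-D/def2-TZVP and 13.8 kcal/mol at ωB97M-V/def2-TZVP. Read as a shift, in electronic energy in the gas phase, the change from B3LYP-D3(BJ)/def2-SVP to M06-2X/6-31G(d)//B3LYP-D3(BJ)/def2-SVP raises the barrier, counted from the separated molecules, by 1.8 kcal/mol. Likewise, in electronic energy in the gas phase, the change from B3LYP-D3(BJ)/def2-SVP to ωB97X-D/def2-TZVP//B3LYP-D3(BJ)/def2-SVP raises the barrier, counted from the separated molecules, by 6.3 kcal/mol.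

The step leads on to the cyclobutenone. The path ends with a reaction energy in electronic energy between the minima at the two ends of the path at ωB97M-V/def2-TZVP//B3LYP-D3(BJ)/def2-SVP in the gas phase that comes to -70.7 kcal/mol. The same path shows a reaction energy in electronic energy between the minima at the two ends of the path at B3LYP-D3(BJ)/def2-SVP in the gas phase that comes to -69.3 kcal/mol. The calculation also has a reaction energy in electronic energy between the separate, relaxed molecules of the two sides at ωB97M-V/def2-TZVP//B3LYP-D3(BJ)/def2-SVP in the gas phase that comes to -73.0 kcal/mol. The blind forecast of -33.0 kcal/mol for the reaction energy in electronic energy between the separate, relaxed molecules of the two sides at ωB97M-V/def2-TZVP//B3LYP-D3(BJ)/def2-SVP in the gas phase came out 40.0 kcal/mol too high.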